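`C[S@@:7](=O)[O:3][CH2:6][C:4]#[C:1]c1cccc(Cl)c1>>C[S:7](=O)(=[O:3])[C:1](c1cccc(Cl)c1)=[C:4]=[CH2:6]`

`COc1ccc([C:1]#[C:4][CH2:6][O:3][S@:7](C)=O)cc1>>COc1ccc([C:1](=[C:4]=[CH2:6])[S:7](C)(=O)=[O:3])cc1`

Read from left to right, both reactions drawn here are of one class: each is a [2,3] rearrangement of a propargyl sulfinate to an allenyl sulfone.

The one change in constitution between the two structures is the aryl group on C1: the 3-chlorophenyl member carries a chlorine on that ring, meta to the ring carbon bonded to C1, and the 4-methoxyphenyl member carries a methoxy group, para to that ring carbon. The rest of the drawing is common to both, except that S7 is drawn with opposite configurations in the two reactants, which has no bearing on the barriers. Each reactant is a methanesulfinate ester of a propargyl alcohol. S7 bears a methyl group and a doubly bonded oxygen, and it is joined through O3 to the methylene carbon C6. C6 is attached to C4, and C4 is joined by a triple bond to C1, the alkyne carbon that holds the aryl ring. In both reactions the new bond C1-S7 forms and C6-O3 breaks. As drawn, C4-C6 rises to a double bond, O3-S7 rises to a double bond, and C1-C4 goes from a triple bond to a double bond. At the transition state the reacting atoms C1, C4, C6, O3 and S7 form a ring of five atoms. The changed aryl group sits directly on C1, an atom that gains a bond. Each product is an allenyl sulfone: S7 bears two oxygens and the methyl group and is bonded to C1, and C1, C4 and C6 make up the allene, which ends in a methylene group at C6.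

At 1.0 kcal/mol or less a gap counts as too close to call; the energies at both levels rest on the geometries optimised at B3LYP-D3(BJ)/def2-SVP; every barrier below is an electronic energy in the gas phase; for either member a barrier is the height above the reactant at its lowest located minimum.

At M06-2X/def2-TZVP the barrier is 31.7 kcal/mol for the 3-chlorophenyl member and 37.5 kcal/mol for the 4-methoxyphenyl member: the two lie 5.8 kcal/mol apart, and the 3-chlorophenyl member has the lower barrier.

At ωB97M-V/def2-TZVP the calculation gives 27.9 kcal/mol for the 3-chlorophenyl member and 34.9 kcal/mol for the 4-methoxyphenyl member: the 3-chlorophenyl member has the lower barrier, by 7.0 kcal/mol.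

Going from M06-2X/def2-TZVP to ωB97M-V/def2-TZVP, the barrier of the 3-chlorophenyl member moves by -3.8 kcal/mol, that of the 4-methoxyphenyl member by -2.6 kcal/mol; taken as the 4-methoxyphenyl member's barrier less the 3-chlorophenyl member's, the gap is +5.8 kcal/mol at M06-2X/def2-TZVP and +7.0 kcal/mol at ωB97M-V/def2-TZVP, a move of 1.2 kcal/mol.

Taking the counted pairs of the class together, 39 pairs of 33 reactions, the same change of level moves a barrier by 2.6 kcal/mol in the median and a pair's gap by 0.2 kcal/mol, sizes without sign; eight of ten gaps move by 0.8 kcal/mol or less; where the gap is called at M06-2X/def2-TZVP, in 16 pairs, the order holds at ωB97M-V/def2-TZVP in 13, turns in none and is too close to call in 3; this pair is one of those counted.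

For a further pair of this class, the gap at ωB97M-V/def2-TZVP is estimated as the gap at M06-2X/def2-TZVP, plus or minus 0.8 kcal/mol in eight cases of ten; a single barrier is another matter: its median move, 2.6 kcal/mol, is at least twice the gap's, 0.2 kcal/mol; none of these numbers says how accurate either level is.

Here the gap moves by 1.2 kcal/mol, which is beyond the allowance of 0.8 kcal/mol; and the order stands: the lower barrier is the 3-chlorophenyl member's at M06-2X/def2-TZVP and at ωB97M-V/def2-TZVP.

How often such an estimate holds was counted on some computed cases of the class; for further cases it may hold less often.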